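`[CH:9]#[N+:6][NH-:4].CC(=O)c1ccc([C:1]#[CH:7])cc1>>CC(=O)c1ccc(-[c:1]2[nH:4][n:6][cH:9][cH:7]2)cc1`

`[CH:9]#[N+:6][NH-:4].Fc1c(F)c(F)c([C:1]#[CH:7])c(F)c1F>>Fc1c(F)c(F)c(-[c:1]2[nH:4][n:6][cH:9][cH:7]2)c(F)c1F`

The pair shown is made of two reactions of a single class: each time, from left to right as drawn, a 1,3-dipolar cycloaddition of a nitrile imine to an alkyne.

The single change between the two structures is the group on C1: a 4-acetylphenyl group in the 4-acetylphenyl member, a pentafluorophenyl group in the pentafluorophenyl member. The left-hand side of each reaction holds two molecules. The nitrile imine is the same in both members: C9 carries a hydrogen and is triple-bonded to N6, and N6 is bonded to N4, which carries a hydrogen. N6 bears a formal positive charge and N4 a formal negative one. In the alkyne, C7 carries a hydrogen and is triple-bonded to C1. The right-hand side of each reaction holds a single neutral molecule with a five-membered ring, in which C1, N4, N6, C9 and C7 stand in that order. In both members two bonds form, C9-C7 and N4-C1, and these close the ring. The triple bonds C9-N6 and C7-C1 are gone, and each of these pairs of atoms stays bonded within the ring. The formal charges on N6 and N4 are gone too. The group sits directly on C1, an atom whose bonds change: on the left-hand side at one end of the triple bond, on the right-hand side on the ring carbon between N4 and C7. One carbon of its six-membered ring is bonded to C1. In the 4-acetylphenyl member the acetyl group stands on the ring carbon opposite that one, across the ring from C1; in the pentafluorophenyl member a fluorine stands on each of the five remaining ring carbons.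

The reaction energies compared are electronic ones, from the single level B3LYP-D3(BJ)/def2-SVP; a difference of 1.0 kcal/mol or less is too close to call; above that, the lower reaction energy is the more negative or less positive one; in the solvent model no structure is relaxed again: reactants and products stand as optimised in the gas phase; for both members the reaction energy is taken between the separate, relaxed molecules of the two sides, right-hand side less left-hand side.

For the reaction energy in the gas phase the calculation returns -110.7 kcal/mol for the 4-acetylphenyl member and -112.6 kcal/mol for the pentafluorophenyl member; the pentafluorophenyl member's reaction energy is the lower of the two, by 1.9 kcal/mol.

In a conductor-like polarizable continuum model of acetonitrile the 4-acetylphenyl member shows a reaction energy of -109.7 kcal/mol, the pentafluorophenyl member one of -109.9 kcal/mol, 0.2 kcal/mol from each other: no lower member is named.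

The difference, the pentafluorophenyl member's reaction energy less the 4-acetylphenyl member's, is what a formal exchange would cost or give: the pentafluorophenyl member's reaction forwards together with the 4-acetylphenyl member's backwards.

Putting the conductor-like model of acetonitrile in place of the gas phase shifts the 4-acetylphenyl member's reaction energy by +1.0 kcal/mol and the pentafluorophenyl member's by +2.7 kcal/mol: the difference goes from -1.9 kcal/mol to -0.2 kcal/mol, a change of 1.7 kcal/mol.

The count for this class covers 190 pairs built from 199 reactions: a reaction energy shifts by 1.4 kcal/mol in the median, a difference by 0.6 kcal/mol (sizes only); eight in ten differences change by 1.3 kcal/mol at most; a lower member is named in the gas phase in 136 pairs; in the conductor-like model of acetonitrile that member stays lower in 119, gives way in none, and the call is too close in 17; the pairs counted for the class include this pair.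

Looking ahead to the next pair of this class, the difference in the conductor-like model of acetonitrile can be put equal to the one in the gas phase, a rule that is off by 1.3 kcal/mol or less eight times out of ten; the ranking is kept in 119 of 136 ranked pairs; one reaction energy alone shifts by 1.4 kcal/mol in the median, at least double the 0.6 kcal/mol of a difference; agreement between the two settings is counted; the accuracy of the continuum model is a separate matter.

Carried over unchanged, this pair's difference would be off by 1.7 kcal/mol, outside the 1.3 kcal/mol allowed; the ranking that can be given in the gas phase, with the pentafluorophenyl member lower, is too close to call in the conductor-like model of acetonitrile.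

How often such an estimate holds was counted on some computed cases of the class; for further cases it may hold less often.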